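The forecaster judged the two molecules by their working ends: a chain of three nitrogens with a charged nitrogen in the middle, and a triple bond at the end of a short carbon chain. As a bench chemist would draw it, the step is this: `C/[N:7]=[N+:1](\C)[N-:5]c1cccc(F)c1.C[C:6]#[CH:8]>>C[N:7]1[N:1](C)[N:5](c2cccc(F)c2)[C:6](C)=[CH:8]1`. As drawn, from left to right, this step is a 1,3-dipolar cycloaddition of an azimine to an alkyne. Partner A is `C/[N:7]=[N+:1](\C)[N-:5]c1cccc(F)c1`, which bears N1, N5 and N7, and partner B is `[CH:8]#[C:6]C`, which bears C6 and C8.

Reading the drawing takes a moment. N1 stands in the middle of the chain, carries a methyl group and bears the formal positive charge. N7 carries a methyl group and is double-bonded to N1. N5 carries the formal negative charge and the ring with the meta fluorine. In partner B, C6 bears a methyl group and C8 bears the hydrogen. Two new bonds form, N7-C8 and N5-C6, and a five-membered ring closes. The N7-N1 double bond drops to a single bond. C6 and C8 remain joined by a double bond in the product, and the formal charges are gone from the drawing. The three nitrogens end up in a row inside the ring, each with the group it started with.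

The forecaster reasoned that the negative charge on N5 would spread into the aryl ring. It reasoned that the fluorine would temper N5 further. The forecaster judged partner B to be an unactivated alkyne. It expected neither partner to be strongly polarised, and it expected the climb to exceed that of an activated alkyne. The forecaster reasoned that the strong new nitrogen-carbon bonds would pull the other way. From these two pulls the forecaster inferred a figure for the barrier above the complex. The forecaster reasoned that the aryl group on N5 and the methyl group on C6 would keep N5-C6 long at the saddle point. It expected N7-C8, with its methyl-bearing nitrogen and unsubstituted carbon, to be the shorter of the two, and it guessed a length for each. The forecaster pictured a partly bent alkyne at the saddle point, and it concluded that the transition state would be central.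

Now the calculation. The saddle point has a single imaginary frequency of 406i cm-1, and the path runs in one stage. Next comes the cost of getting there. Energies are given in electronic energy at M06-2X/def2-TZVP//B3LYP-D3(BJ)/def2-SVP in the gas phase, unless something else is named, and a barrier is counted from the complex of the two partners. Bending both molecules into shape has a price, and the attraction between them pays part of it. The 10.1 kcal/mol of electronic energy to distort partner A, the 11.8 kcal/mol of electronic energy to distort partner B and the electronic interaction energy of -10.2 kcal/mol between them add up to the barrier of 11.7 kcal/mol in electronic energy above the separated molecules at B3LYP-D3(BJ)/def2-SVP in the gas phase. The calculation arrives at a 25.2 kcal/mol barrier in electronic energy above the complex of the two partners at M06-2X/def2-TZVP//B3LYP-D3(BJ)/def2-SVP in the gas phase. The blind forecast of 22.0 kcal/mol for the barrier in electronic energy above the complex of the two partners at M06-2X/def2-TZVP//B3LYP-D3(BJ)/def2-SVP in the gas phase came out 3.2 kcal/mol too low. Closing the ring brings a reaction energy in electronic energy between the minima at the two ends of the path at M06-2X/def2-TZVP//B3LYP-D3(BJ)/def2-SVP in the gas phase that comes to -46.2 kcal/mol.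

Back to the geometry of the saddle point, one new bond at a time. The optimised structure has N7-C8 measuring 2.01 Å at the transition state. The forecast of 2.15 Å for N7-C8 came out 0.14 Å too long, which counts as a hit. Its partner bond comes with N5-C6 measuring 2.24 Å. The forecast of 2.30 Å for N5-C6 came out 0.06 Å too long, which counts as a hit. In the finished ring the same two bonds show N7-C8 measuring 1.40 Å at the product end of the path and N5-C6 measuring 1.45 Å.

Lengths are one ruler, and bond orders are another. By bond order is meant the Wiberg bond order in the IAO basis, by charge the IAO charge, at B3LYP-D3(BJ)/def2-SVP. The new bonds show a bond order of 0.41 for N7-C8 at the transition state and a bond order of 0.30 for N5-C6. Among the bonds already present, the calculation has a bond order of 1.29 for N7-N1, a bond order of 1.27 for N1-N5 and a bond order of 2.43 for C8-C6.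

What about the electrons moving between the molecules? Of the two orbital pairings, the gap from the HOMO of partner B to the LUMO of partner A at B3LYP-D3(BJ)/def2-SVP, 5.6 eV, is smaller than the gap from the HOMO of partner A to the LUMO of partner B at B3LYP-D3(BJ)/def2-SVP, 6.8 eV. Across the pair, partner A has given up 0.03 e of charge at the transition state, and partner B has taken up 0.03 e of charge at the transition state.

The motion over the saddle point can be split up as well. N7-C8 makes up 59% of the stretching of the two forming bonds in the imaginary mode, and N5-C6 makes up 41% of the stretching of the two forming bonds in the imaginary mode.

How far have the new bonds come? N7-C8 stands at 37% of its change in bond order at the transition state, and N5-C6 stands at 31% of its change in bond order. The two forming bonds have made 34% of their change in bond order on average. The blind forecast that the transition state would be central does not hold: the saddle point is early.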